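`CC[C@:4]1(C)[C:5](=O)[CH:7]=[C:6]1C`

Question: what does the calculation give for the opening of this four-membered ring ketone to its Z-alkene and to its E-alkene, and can the two paths be told apart?

C5-C4 is the one bond that breaks, and no bond forms between atoms that were apart. Three other bonds change their order. C6-C4 rises to a double bond, C5-C7 rises to a double bond, and C7-C6 drops to a single bond. The labelled step for the Z-alkene is `CC[C@:4]1(C)[C:5](=O)[CH:7]=[C:6]1C>>CC/[C:4](C)=[C:6](/C)[CH:7]=[C:5]=O`, and that for the E-alkene is `CC[C@@:4]1(C)[C:5](=O)[CH:7]=[C:6]1C>>CC/[C:4](C)=[C:6](\C)[CH:7]=[C:5]=O`.

Read off the drawing, the ring holds C4, C5, C7 and C6. C4 carries an ethyl and a methyl group, C5 carries the carbonyl oxygen, C7 carries a hydrogen, and C6 carries a methyl group. Once C5-C4 is gone, the ring is an open chain. In that chain C5 stands between two double bonds, one to C7 and one to oxygen, and C4 and C6 are joined by a new double bond.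

Both paths change the same bonds, then, and the fork lies in the name of the alkene. The new double bond has ethyl and methyl on C4, and on C6 it has methyl and the arm that holds C7 and C5. These groups can be arranged in two ways. The Z-alkene path runs from `CC[C@:4]1(C)[C:5](=O)[CH:7]=[C:6]1C` to `CC/[C:4](C)=[C:6](/C)[CH:7]=[C:5]=O`, and the E-alkene path runs from `CC[C@@:4]1(C)[C:5](=O)[CH:7]=[C:6]1C` to `CC/[C:4](C)=[C:6](\C)[CH:7]=[C:5]=O`. The two drawn reactants differ only in the configuration at C4: they are mirror images, and either enantiomer can take either path.

Four questions are open. How high is the barrier on each path? Can one path be named over the other? Where between ring and open chain does each saddle point stand? Do the charges on the atoms of the breaking bond tell the two saddle points apart?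

For the heights, what follows is electronic energy at ωB97M-V/def2-TZVP on geometries from B3LYP-D3(BJ)/def2-SVP in the gas phase wherever nothing else is named, with each barrier counted from the reactant at its lowest located minimum. With each path followed from its ring to its saddle point, the barrier in electronic energy above the reactant at its lowest located minimum at ωB97M-V/def2-TZVP//B3LYP-D3(BJ)/def2-SVP in the gas phase on the Z-alkene path, 33.4 kcal/mol, and that on the E-alkene path, 33.5 kcal/mol, are about the same. Put as a gap, the barrier in electronic energy above the reactant at its lowest located minimum at ωB97M-V/def2-TZVP//B3LYP-D3(BJ)/def2-SVP in the gas phase of the E-alkene path and that of the Z-alkene path lie 0.1 kcal/mol apart, which counts as about the same. As the verdict on the fork, the Z-alkene path and the E-alkene path lie too close to name a winner.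

The next two questions concern the saddle points themselves, and they need a convention: the charges are IAO charges and the bond orders are of Wiberg's kind, in the IAO basis, at B3LYP-D3(BJ)/def2-SVP. As for the position on the way from ring to open chain, the transition state is central in both paths. C5 and C4 are the two atoms that lose their bond to each other, and the question is whether they differ between the paths. Here the two paths are about the same in the charge on C5 and the charge on C4, all at the transition state.

The end of each path can be set against its start as well. For the open chains and their rings, the reaction energy in electronic energy between the separate, relaxed molecules of the two sides at ωB97M-V/def2-TZVP//B3LYP-D3(BJ)/def2-SVP in the gas phase on the Z-alkene path, 3.8 kcal/mol, and that on the E-alkene path, 3.8 kcal/mol, are about the same.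

One more reading of the same saddle points comes from the method that produced the geometries: the barrier in electronic energy above the reactant at its lowest located minimum at B3LYP-D3(BJ)/def2-SVP in the gas phase on the Z-alkene path, 30.0 kcal/mol, and that on the E-alkene path, 30.0 kcal/mol, are about the same.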